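I start from the drawing: `CC(=O)/[CH:9]=[N+:3](\C)[CH2-:4].COC(=O)[C:5]#[C:8]C(F)(F)F>>COC(=O)[C:5]1=[C:8](C(F)(F)F)[CH2:4][N:3](C)[C@H:9]1C(C)=O`. C9 carries an acetyl group and one hydrogen. N3 is double-bonded to C9, and it carries a methyl group and a formal positive charge. C4 is a plain methylene end with a formal negative charge. On the alkyne, C5 carries the ester group and C8 carries the trifluoromethyl group. Partner A is `[CH2-:4]/[N+:3](C)=[CH:9]/C(C)=O`, which bears N3, C4 and C9, and partner B is `COC(=O)[C:5]#[C:8]C(F)(F)F`, which bears C5 and C8. As drawn, from left to right, this step is a 1,3-dipolar cycloaddition of an azomethine ylide to an alkyne.

What has to change? Two bonds form: C9-C5 and C4-C8. C5 and C8 are joined by a triple bond on the left and by a double bond on the right, and N3-C9 goes from a double bond to a single bond. The product as drawn holds a five-membered ring with one nitrogen in it.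

Before any numbers, I take the forecaster's reasoning. The forecaster reasoned that the unsubstituted C4 was the most nucleophilic site. It thought the acetyl group would draw charge away from C9 and slow that end. The forecaster judged C8 to be the electrophilic end of the alkyne. It expected C4 to reach toward C8 with C9-C5 trailing, and it expected C4-C8 to be the bond further advanced at the saddle point. It reasoned that a fairly electron-rich ylide meeting a strongly electron-poor alkyne would keep the barrier down, and it thought the acetyl group would cost some energy back.

Now I go to the saddle point. The calculation locates one with a single imaginary frequency of 171i cm-1. Its geometry has C9-C5 at 2.74 Å and C4-C8 at 2.37 Å at the transition state. The forecast of 2.55 Å for C9-C5 turned out 0.19 Å too short. The forecast of 2.15 Å for C4-C8 turned out 0.22 Å too short.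

How far have the bonds come? I need a scale for that. By bond order is meant the Wiberg bond order in the IAO basis, by charge the IAO charge, at B3LYP-D3(BJ)/def2-SVP. The optimised structure has a C9-C5 bond order of 0.11 at the transition state and a C4-C8 bond order of 0.21. The two forming bonds have made 14% of their change in bond order on average. This is an early transition state. The blind forecast that C4-C8 would be further along than C9-C5 at the transition state has the numbers leaning in its favour: they put C4-C8 ahead, though not by enough on every measure for a firm call.

Which partner gives electrons? Partner A has given up 0.22 e of charge at the transition state, and partner B has taken up 0.22 e of charge at the transition state. For the frontier orbitals, the gap from the HOMO of partner A to the LUMO of partner B at B3LYP-D3(BJ)/def2-SVP, 3.1 eV, is smaller than the gap from the HOMO of partner B to the LUMO of partner A at B3LYP-D3(BJ)/def2-SVP, 6.9 eV.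

I turn to the energies now. Unless something else is named, barriers are counted from the complex of the two partners and given in electronic energy, in the gas phase, at ωB97M-V/def2-TZVP//B3LYP-D3(BJ)/def2-SVP. What does it cost to bend each partner into shape? The electronic distortion energy of partner A at B3LYP-D3(BJ)/def2-SVP in the gas phase, 3.9 kcal/mol, is smaller than that of partner B, 5.5 kcal/mol. Against that cost stands an electronic interaction energy of -22.6 kcal/mol between the two distorted partners at the transition state at B3LYP-D3(BJ)/def2-SVP in the gas phase.

How high is the climb? The calculation gives a barrier of 2.9 kcal/mol above the complex of the two partners, in electronic energy at ωB97M-V/def2-TZVP//B3LYP-D3(BJ)/def2-SVP in the gas phase. The blind forecast of 8.0 kcal/mol for the barrier in electronic energy above the complex of the two partners at ωB97M-V/def2-TZVP//B3LYP-D3(BJ)/def2-SVP in the gas phase turned out 5.1 kcal/mol too high.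

Where does the step end? It ends with a -70.8 kcal/mol reaction energy between the minima at the two ends of the path, in electronic energy at ωB97M-V/def2-TZVP//B3LYP-D3(BJ)/def2-SVP in the gas phase.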